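Question: for the loss of carbon dioxide from `O=[C:8]1[CH2:2]/[C:3](=C\OC(F)(F)F)[O:9]1`, what would one forecast from the structures alone for the barrier, the lengths of the two breaking bonds and the position of the transition state, and what does the calculation give?

The forecaster thought at once of a four-membered ring that comes apart into two pieces. The ring as drawn holds C8, C2, C3 and O9. C2-C8 breaks and O9-C3 breaks. C8 and O9 leave in `O=C=O`, where C8-O9 rises to a double bond, while C2 and C3 stay in the allene `[CH2:2]=[C:3]=COC(F)(F)F`, where C2-C3 rises to a double bond.

The forecaster reasoned that a four-centre opening of this kind would avoid an even, synchronous course and would instead pass through an uneven transition state with separated charge. It reasoned that stretching the carbon-oxygen bond would leave positive character on C3, and that the neighbouring enol ether carbon could push electron density toward C3. The trifluoromethyl group was thought to weaken that help. Stretching the carbon-carbon bond should, in the forecaster's view, put positive character on the bare methylene carbon, which it judged the poorer choice; that polarity is probably mistaken, since stretching such a bond normally leaves negative character on the methylene carbon and positive character on the carbonyl carbon. The forecaster concluded that O9-C3 should be the longer of the two at the transition state, and that C2-C8 should stand closer to its starting single-bond length.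

For the barrier, the forecaster argued that opening the small ring and making a very stable carbon dioxide should bring the height down. It thought that cutting two strong single bonds in an unfavourable arrangement would keep the height up, and that the enol ether would trim it somewhat. The forecaster pictured both bonds as stretched while neither fragment would yet be finished, so it expected a transition state midway along the path.

Now the calculation, beginning with geometry. The carbon-carbon bond starts from a C2-C8 distance of 1.53 Å at the reactant end of the path, and the optimised saddle point has a C2-C8 distance of 1.87 Å at the transition state. On this length, the forecast of 1.95 Å for C2-C8 was 0.08 Å too long, which counts as a hit. The carbon-oxygen bond of the ring starts from an O9-C3 distance of 1.41 Å at the reactant end of the path and arrives at an O9-C3 distance of 2.05 Å at the transition state. The forecast of 2.15 Å for O9-C3 was 0.10 Å too long, which counts as a hit.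

How far have the two bonds changed at that point? A convention is needed here: charges are IAO charges and bond orders are Wiberg bond orders in the IAO basis, at B3LYP-D3(BJ)/def2-SVP. The saddle point shows a C2-C8 bond order of 0.47 at the transition state and an O9-C3 bond order of 0.24. In terms of progress, C2-C8 has covered 51% of the way to its product bond order, and O9-C3 has covered 75% of the way to its product bond order. The two bonds that remain in the fragments show a C2-C3 bond order of 1.36 and a C8-O9 bond order of 1.48. On average the two breaking bonds stand at 63% of their change in bond order. As to where the saddle point lies along the path, the blind forecast that the transition state would be central does not hold: the transition state is late.

How high is the climb? For the energies, the level is ωB97M-V/def2-TZVP//B3LYP-D3(BJ)/def2-SVP in the gas phase and the energies are given in electronic energy, unless something else is named; a barrier is counted from the reactant at its lowest located minimum. Between the two sides the calculation finds a reaction energy of 0.9 kcal/mol in electronic energy between the separate, relaxed molecules of the two sides at ωB97M-V/def2-TZVP//B3LYP-D3(BJ)/def2-SVP in the gas phase. The ring opening has a barrier of 56.0 kcal/mol in electronic energy above the reactant at its lowest located minimum at ωB97M-V/def2-TZVP//B3LYP-D3(BJ)/def2-SVP in the gas phase. Regarding the height, the blind forecast of 38.0 kcal/mol for the barrier in electronic energy above the reactant at its lowest located minimum at ωB97M-V/def2-TZVP//B3LYP-D3(BJ)/def2-SVP in the gas phase was 18.0 kcal/mol too low.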